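`c1ccc([N-:6][N+:9]#[CH:4])cc1.CS(=O)(=O)[C:1]#[N:8]`

C4-N8 and N6-C1 are the two bonds that have to form in `c1ccc([N-:6][N+:9]#[CH:4])cc1.CS(=O)(=O)[C:1]#[N:8]>>CS(=O)(=O)[c:1]1[n:6](-c2ccccc2)[n:9][cH:4][n:8]1`: the carbon C4 joins the nitrogen N8, the nitrogen N6 joins the carbon C1, and no bond breaks as drawn. One reactant is a chain of three atoms. At one end stands C4, a carbon that carries a single hydrogen and is joined by a triple bond to N9. N9 bears a formal positive charge and is joined by a single bond to N6, the other end of the chain, which bears a formal negative charge. A phenyl ring sits on N6. The other reactant is methanesulfonyl cyanide, a neutral molecule. C1 is the carbon of its cyano group and is joined by a triple bond to the nitrogen N8, which carries no substituent. The sulfur of the sulfonyl group stands directly on C1 and carries two oxygens and a methyl group. The product has one new ring of five atoms. C4-N9 and N8-C1, each drawn triple in the reactants, stand in it as ring bonds. In this ring C1 bears the sulfonyl group, N6 the phenyl ring and C4 its hydrogen. The numbers of 55 reactions of our own computing, each, as drawn, a 1,3-dipolar cycloaddition of a nitrile imine to a nitrile, stand together on a card (a summary in numbers, counted over reactions of one class) of this reaction's class; these reactions all pair a nitrile imine with a nitrile whose cyano group stands on a saturated carbon or an aromatic ring, a cyanoformate ester, a carbamoyl cyanide, a sulfonyl cyanide, or an N,N-disubstituted cyanamide. The level is ωB97M-V/def2-TZVP//B3LYP-D3(BJ)/def2-SVP in the gas phase, the energies are electronic, and a barrier counts from the separated molecules. 5.7 kcal/mol is the card's median barrier, and 2.1 kcal/mol to 8.5 kcal/mol holds eight of ten of its barriers. Tried on its own members, each left out in turn, the median of the others misses the calculated barrier by 2.3 kcal/mol on the mean; 47% of these estimates lie within two kcal/mol. Estimated from the other members alone, this reaction's barrier is 5.8 kcal/mol. This reaction's own calculation finds a barrier of 2.2 kcal/mol. This reaction's barrier falls at the lower edge of the span of eight of ten of the card's barriers, within 0.1 kcal/mol of that end. At 3.6 kcal/mol too high, the estimate's miss is larger than the card's mean error of 2.3 kcal/mol. At the saddle point, C4-N8: between 1.96 Å and 2.38 Å in eight of ten of the card's reactions, 2.11 Å by the card's estimate, 2.28 Å in the calculation; N6-C1: between 2.14 Å and 2.70 Å in eight of ten of the card's reactions, 2.34 Å by the card's estimate, 2.20 Å in the calculation. Which of the two forming bonds is the longer, the estimate has wrong: it says N6-C1, the calculation C4-N8.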